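`Cl[c:3]1o[cH:6][cH:5][cH:1]1.COC(=O)[C:9](F)=[CH2:8]`

I start with the ring in which the bonds change. At the saddle point the reacting atoms close a ring of six atoms: C3, C1, C5, C6, C9, C8. Four of them come from the chlorofuran `Cl[c:3]1o[cH:6][cH:5][cH:1]1`. Two come from the fluoroacrylate `COC(=O)[C:9](F)=[CH2:8]`.

I place the groups. C3 bears the chlorine. C6 bears a hydrogen. Both are bonded to the ring oxygen. In the alkene, C9 bears the fluorine and the ester group. C8 is the methylene end.

Now the bonds. C3-C8 forms. C6-C9 forms. That makes two new bonds, and the chlorine-bearing carbon is joined to the methylene end. C3-C1 drops to a single bond. C5-C6 drops to a single bond. C8-C9 drops to a single bond. C1-C5 rises to a double bond. The oxygen stays bonded to C3 and C6, so it becomes a bridge in the product `COC(=O)[C@:9]1(F)[C@@H:6]2O[C@@:3](Cl)([CH:1]=[CH:5]2)[CH2:8]1`. The approach is exo, and the ester carbonyl group is s-cis to the reacting C8-C9 double bond.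

The saddle point and the minima on both sides were optimised at B3LYP-D3(BJ)/def2-SVP. Every other level is a single point on those geometries.

What is open? How high is the barrier at the geometry's own level? What does each of the other levels give for this same step? Which way does each shift go, and by how much?

I need a convention for the energies: barriers are counted from the separated molecules; unless something else is named they are given in electronic energy, in the gas phase, at B3LYP-D3(BJ)/def2-SVP.

Barriers come next. On its own geometries, the optimisation level yields a barrier of 15.6 kcal/mol in electronic energy above the separated molecules at B3LYP-D3(BJ)/def2-SVP in the gas phase. The next level in line gives a barrier of 17.1 kcal/mol in electronic energy above the separated molecules at M06-2X/6-311+G(d,p)//B3LYP-D3(BJ)/def2-SVP in the gas phase. The remaining level has a barrier of 20.3 kcal/mol in electronic energy above the separated molecules at M06-2X/def2-TZVP//B3LYP-D3(BJ)/def2-SVP in the gas phase.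

Now the reaction energies, in the same order. I find a reaction energy of -11.8 kcal/mol in electronic energy between the separate, relaxed molecules of the two sides at B3LYP-D3(BJ)/def2-SVP in the gas phase. Then comes a reaction energy of -16.4 kcal/mol in electronic energy between the separate, relaxed molecules of the two sides at M06-2X/6-311+G(d,p)//B3LYP-D3(BJ)/def2-SVP in the gas phase. Then comes a reaction energy of -12.4 kcal/mol in electronic energy between the separate, relaxed molecules of the two sides at M06-2X/def2-TZVP//B3LYP-D3(BJ)/def2-SVP in the gas phase.

Now the shifts of the barrier. Set against B3LYP-D3(BJ)/def2-SVP, M06-2X/6-311+G(d,p)//B3LYP-D3(BJ)/def2-SVP raises the barrier, counted from the separated molecules, by 1.5 kcal/mol, both in electronic energy in the gas phase. Set against B3LYP-D3(BJ)/def2-SVP, M06-2X/def2-TZVP//B3LYP-D3(BJ)/def2-SVP raises the barrier, counted from the separated molecules, by 4.6 kcal/mol, both in electronic energy in the gas phase.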